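A: How high is the barrier for this ring to leave its starting shape?

B: Begin with the drawing. `C1C(=CCN(C1)C)c1c2c([nH]c1)cc[c:5]([C@H:1]1[O:2][CH2:4][CH2:3][O:7][CH2:6]1)c2`

A: An indole keeps its hydrogen on nitrogen and carries a tetrahydropyridine ring with a methyl group on its nitrogen. Its benzene part holds, at C5, a ring joined through C1.

B: That ring is the moving part: C1, C6, O7, C3, C4 and O2, with O2 and O7 facing each other across it. C1 carries one hydrogen, and C3, C4 and C6 are methylene groups. What happens here is a 1,4-dioxane ring passing out of its chair. C5 on C1 is equatorial in the starting chair. From the chair the ring moves to a boat-like form. The origin of both energies and geometries is OrbMol v2, which is a neural network potential.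

A: Tell me the blind forecast first.

B: The forecaster judged the ring looser than its all-carbon analogue in the torsions around oxygen, yet saw that the segments C3-C4 and C1-C6 still had to pass through near-eclipsed arrangements on the way out of the chair. That eclipsing looked like the main expense, and the oxygens seemed to ease it only slightly, so the barrier was placed near that of the parent ring. The end form was thought to pay for losing the staggering around both carbon-carbon bonds and the favourable gauche arrangement, with some strain relieved in return. The aryl group on C1 was expected to stay pseudo-equatorial in a well-chosen twist form and add little, since its ortho hydrogens felt O2 and C6 as the torsion about C1 changed, and it could rotate to adapt. The hydrogen on the indole nitrogen and the tetrahydropyridine ring were taken for remote spectators. A weak attraction between aromatic hydrogens and O2 was thought to persist in both forms and cancel out.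

A: What did the calculation find?

B: Gas-phase electronic energy is meant, measured from the starting form, save where noted. The ring crosses a 10.5 kcal/mol barrier in electronic energy. One starting conformer stands behind the barrier. The guess for the barrier in electronic energy, 10.8 kcal/mol, ended up 0.3 kcal/mol too high. The same crossing takes 10.3 kcal/mol as the free energy of activation at 298 K (low modes treated after Grimme).

A: And where does the path end?

B: The end lies 6.4 kcal/mol above the start in electronic energy. On the end minus the start in electronic energy the forecaster offered 6.2 kcal/mol, which is 0.2 kcal/mol too low. In free energy at 298 K the end lies at 6.0 kcal/mol against the start. The boat-like form faces a return barrier of 4.1 kcal/mol in electronic energy. The total pucker of the ring is 0.56 Å in the chair, 0.57 Å in the transition state and 0.72 Å in the boat-like form.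

A: What stands behind these energies?

B: The potential was built to copy ωB97M-V with def2-TZVPD.

A: And the remaining paths of this ring?

B: Other ways out of this chair, and the other chair, were not computed.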